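`CC(C)Oc1cc[n:9][c:4]([N:6]=[N+:7]=[N-:5])c1`

Question: which bonds change between the labelled atoms of this step, and what margin belongs on the computed barrier of a further step of its class?

The reactant is a pyridine: an azide group sits on C4, its chain running through N6 and N7 to N5, the ring nitrogen N9 stands next to C4, and an isopropoxy group sits on the ring carbon opposite N9: `CC(C)Oc1cc[n:9][c:4]([N:6]=[N+:7]=[N-:5])c1>>CC(C)Oc1cc[n:9]2[c:4](c1)[n:6][n:7][n:5]2`. The step drawn here, read from left to right, is an azide-tetrazole ring closure.

In the chain of `CC(C)Oc1cc[n:9][c:4]([N:6]=[N+:7]=[N-:5])c1`, N7 carries the formal positive charge and the terminal N5 the formal negative charge, while N9 carries no formal charge and is bonded to two ring carbons. One bond forms: N9-N5 joins the end of the chain to the ring nitrogen. The product `CC(C)Oc1cc[n:9]2[n:5][n:7][n:6][c:4]2c1` is a fused bicycle in which a five-membered ring of N9, C4, N6, N7 and N5 shares the edge between N9 and C4 with the six-membered ring. N9 is bonded to three ring atoms in this product, which bears no formal charges as drawn. C4-N6 gains double-bond character.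

The zero of every barrier is the reactant at its lowest located minimum; every barrier here is an electronic energy at B3LYP-D3(BJ)/def2-SVP; the structures are the gas-phase ones throughout, and a solvent model is laid on them in single-point calculations. For this step the calculation gives a barrier of 20.0 kcal/mol in the gas phase and of 18.8 kcal/mol in a conductor-like polarizable continuum model of acetonitrile: the change of medium shifts the barrier by -1.2 kcal/mol. Across the 414 steps counted in this class, this change of medium moves the barrier by -1.2 kcal/mol in the median; -1.8 kcal/mol to -0.5 kcal/mol covers eight of ten steps; this step belongs to those counted and lies within that span. As for a further step of this class, the class's rule gives that step's barrier in the conductor-like model of acetonitrile as the one in the gas phase less 1.2 kcal/mol, the margin being 0.7 kcal/mol, the farthest that the span runs from its median; such a margin leaves the continuum model's own error aside; with 0.7 kcal/mol of margin on 1.2 kcal/mol, eight cases of ten share the sign of the shift, while its size runs from -1.8 kcal/mol to -0.5 kcal/mol. Put to this step, the rule gives 20.0 kcal/mol less 1.2 kcal/mol, or 18.8 kcal/mol: to the tenth the barrier computed in the conductor-like model of acetonitrile; without the 1.2 kcal/mol of the rule the gap is 1.2 kcal/mol.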